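Look at the bonds that have to change in `C[C:6](=[N:8][CH2:9][C:5](N)=O)[CH3:3]>>C[C:6]([N:8]=[CH2:9])=[CH2:3].N[CH:5]=O`. C5-H3 forms. C3-H3 breaks, and so does C9-C5. Beside these three, C3-C6 rises to a double bond, C6-N8 drops to a single bond, and C9-N8 rises to a double bond. So one molecule, `CC(C)=NCC(N)=O`, gives two: `C=NC(=C)C` and `NC=O`.

What sits on the reacting atoms? C3 is a methyl carbon on the imine carbon C6, which bears a second methyl group as well. N8 joins C6 to the methylene carbon C9, and C9 holds C5, the carbonyl carbon of a primary amide. H3 is one of the hydrogens on C3, and in the product you find it on C5. Count the atoms round: H3, C3, C6, N8, C9, C5. The reacting atoms form a ring of six atoms at the transition state.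

That leaves you with several questions. How far from each carbon does H3 sit at the saddle point? How long is the carbon-carbon bond that breaks? And what does the whole reshuffle cost?

The RGD1 data set reports no path followed from this saddle point at a DFT level; it assigned the saddle point to this reaction with a trained classifier. The saddle point and the energies are the set's: electronic energies at B3LYP-D3/TZVP in the gas phase, each side as the set optimised it, each molecule on its own. Ours, at B3LYP-D3(BJ)/def2-SVP on the set's geometries, are the bond orders (Wiberg, IAO basis) and the IAO charges.

Take the hydrogen to begin with. In the optimised saddle point, C5-H3 at the transition state, 1.35 Å, is shorter than C3-H3, 1.41 Å. Does that say anything on the share of change in each of the two bonds to hydrogen? By the bond orders, at the transition state, C3-H3 and C5-H3 are about equally far along. In figures, C3-H3 has made 55% of its change in bond order at the transition state, and C5-H3 has made 53% of its change in bond order.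

Now the link from the methylene carbon to the amide carbon. The computed structure has a C9-C5 distance of 2.24 Å, and C9-C5 has made 67% of its change in bond order. What of the three bonds that only change their order? There you find a bond order of 1.35 for C3-C6, a bond order of 1.42 for C6-N8 and a bond order of 1.49 for C9-N8.

Which side does the saddle point look like, then? Over the bonds made and broken, the three forming and breaking bonds have made 58% of their change in bond order on average, and this is a central transition state.

How high is the climb? The calculation gives a barrier of 66.7 kcal/mol above the reactant. How do the two sides compare? For the two products you get a reaction energy of 31.4 kcal/mol. And for the way back, the set's energies yield a reverse barrier above the separate products that comes to 35.3 kcal/mol.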